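`CC(C)O[C:5](=[O:9])[CH:3]=[C:4]=[O:1].CC(C)[CH:10]=[O:2]>>CC(C)O[C:5]1=[CH:3][C:4](=[O:1])[O:2][C@H:10](C(C)C)[O:9]1`

`CC(C)O[C:5](=[O:9])[CH:3]=[C:4]=[O:1].[CH2:10]=[O:2]>>CC(C)O[C:5]1=[CH:3][C:4](=[O:1])[O:2][CH2:10][O:9]1`

Taken from left to right as drawn, each of the two reactions is a [4+2] cycloaddition of an alpha-oxoketene with a carbonyl compound to a 1,3-dioxin-4-one.

Same in both: the left-hand side holds the alpha-oxoketene, an isopropyl ester whose C5 carries O9 as its carbonyl oxygen and is joined through C3 to the ketene end, C4 and O1. Its partner is a carbonyl compound with C10 double-bonded to O2. In the isopropyl member that partner is the aldehyde with an isopropyl group on C10; in the hydrogen member it is formaldehyde, with a hydrogen in that position.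

Each right-hand side is a single molecule, a six-membered ring holding two oxygens. Its ring atoms, in sequence: O9, C5, C3, C4, O2, C10, and back to O9. New on the right, in both members: O9-C10 forms and C4-O2 forms. C5-C3 rises to a double bond. O9-C5 drops to a single bond, C3-C4 drops to a single bond and C10-O2 drops to a single bond.

The one changed group sits directly on C10, itself an atom whose bonds change: on the left on the carbonyl carbon, on the right on the ring carbon between O2 and O9. That ring carbon carries the isopropyl group and one hydrogen in the isopropyl member, and two hydrogens in the hydrogen member.

Two reaction energies within 1.0 kcal/mol of each other are too close to call; otherwise the more negative one is named as the lower; one definition serves both members: right-hand side less left-hand side, taken between the separate, relaxed molecules of the two sides; only the level changes; the reaction energies stay electronic and in the gas phase; structures are not part of the comparison: reactants and products are those optimised at B3LYP-D3(BJ)/def2-SVP for both levels.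

At M06-2X/def2-TZVP the reaction energy of the isopropyl member is -22.6 kcal/mol and that of the hydrogen member -25.7 kcal/mol: a difference of 3.1 kcal/mol, and the hydrogen member lies lower.

The isopropyl member's reaction energy at ωB97M-V/def2-TZVP amounts to -21.0 kcal/mol, the hydrogen member's to -23.1 kcal/mol, so that the hydrogen member lies 2.1 kcal/mol lower.

Subtracting the isopropyl member's reaction energy from the hydrogen member's gives the energy of a formal exchange: the hydrogen member's reaction forwards, the isopropyl member's backwards.

The shifts from M06-2X/def2-TZVP to ωB97M-V/def2-TZVP are +1.6 kcal/mol (the isopropyl member) and +2.6 kcal/mol (the hydrogen member); the difference reads -3.1 kcal/mol at M06-2X/def2-TZVP and -2.1 kcal/mol at ωB97M-V/def2-TZVP and so changes by 1.0 kcal/mol.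

For 828 counted pairs from 470 reactions of the class, a pair's difference changes by a median of 0.3 kcal/mol, against 1.9 kcal/mol for a reaction energy alone, both as sizes; in eight pairs out of ten the change is 0.5 kcal/mol or less; for the 571 pairs that can be ranked at M06-2X/def2-TZVP, the ranking at ωB97M-V/def2-TZVP is the same in 531, reversed in none and too close to call in 40; the pairs counted for the class include this pair.

If a further pair from the class is to be judged, take the difference at ωB97M-V/def2-TZVP to be its value at M06-2X/def2-TZVP: within 0.5 kcal/mol of that value eight times out of ten; of the 571 ranked pairs the ranking survives in 531; a difference changes by 0.3 kcal/mol in the median, a reaction energy on its own shifts by 1.9 kcal/mol: at least twice as much; whether either level is right in itself, these counts do not say.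

For this pair the rule is off by 1.0 kcal/mol, a miss outside the 0.5 kcal/mol that covers eight pairs in ten; the hydrogen member stays the lower member, at M06-2X/def2-TZVP and at ωB97M-V/def2-TZVP.

How often such an estimate holds was counted on some computed cases of the class; for further cases it may hold less often.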